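Start with the groups that sit on sulfur and on the carbon next to it, as the reaction draws them: `COc1ccc([S@@:5](=[O:8])[C@@H:3](C)[CH3:4])cc1>>COc1ccc([S:5][OH:8])cc1.C[CH:3]=[CH2:4]`. The step drawn here, read from left to right, is a sulfoxide syn elimination. What do you have on the left? One neutral molecule, with no formal charge on any atom. S5 carries three groups: O8, drawn with a double bond; a benzene ring with a methoxy group para to the sulfur; and C3. The drawing also marks S5 as a stereocentre. And C3? It is the central carbon of an isopropyl group, and it bears one hydrogen and two methyl groups. One of these methyl groups has its carbon labelled C4, and one of the three hydrogens on C4 is named H4. The other methyl group carries no label on its carbon, and none of the changing bonds touches it.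

Which bonds have to change? Read the two sides against each other, and you count two bonds that break and one that forms. The H4-C4 bond breaks. The C3-S5 bond breaks, and the isopropyl group parts from sulfur. Then H4-O8 is the new bond, C4-C3 rises to a double bond, and S5-O8 drops to a single bond. What stands on the right? Two neutral molecules where there was one: `COc1ccc([S:5][OH:8])cc1`, in which O8 now bears the former H4 and S5 keeps the benzene ring, and propene, `[CH2:4]=[CH:3]C`, with its double bond between C3 and C4. On geometries from B3LYP-D3(BJ)/def2-SVP throughout: electronic energies in the gas phase, with barriers from the reactant at its lowest located minimum. At B3LYP-D3(BJ)/def2-SVP this step's barrier is 22.9 kcal/mol, at ωB97M-V/def2-TZVP 35.3 kcal/mol: a move by +12.4 kcal/mol. That move has a median of +12.1 kcal/mol in its class (48 steps computed alike) and runs from +10.3 kcal/mol to +13.9 kcal/mol in eight of ten: this step lies inside that span. A next step of this class computed alike: its barrier at B3LYP-D3(BJ)/def2-SVP plus the class's median, give or take 1.8 kcal/mol, is what to expect at ωB97M-V/def2-TZVP: it held in eight of ten or more of these steps. For this step too the sum came within the allowance: 35.0 kcal/mol, 0.3 kcal/mol from its barrier at ωB97M-V/def2-TZVP; without the median added the miss is 12.4 kcal/mol; this step is one of the 48 steps counted.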